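I start with what is drawn: `O=[c:2]1[o:3][n:5][c:6](-[c:7]2ccc(Br)nc2)[o:4]1>>O=[C:2]=[O:3].Brc1cc[c:7]([N:5]=[C:6]=[O:4])cn1`. The ring has five atoms: C2, O3, N5, C6 and O4. C2 carries a carbonyl oxygen outside the ring and sits between O3 and O4. N5 is bonded to O3 in the ring. C6 sits between N5 and O4 and carries the bromopyridine ring through C7. The bromine stands on that pyridine ring, next to its nitrogen.

The step drawn here, read from left to right, is a loss of carbon dioxide from a dioxazolone to an isocyanate (the Lossen type).

Now I count the changes. The bonds C7-C6, N5-O3 and C2-O4 break. One new bond forms, C7-N5. So the aryl group moves from C6 to N5, and the C2 unit leaves as carbon dioxide.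

What should that cost? The forecaster reasoned that the transition state would have to stretch three bonds and bend the aryl group across toward nitrogen. It expected that distortion to cost energy. The forecaster judged the bromopyridine ring a somewhat reluctant migrating group. And the energy of the whole step? The forecaster reasoned that the stable carbon dioxide and the two strong double bonds of the isocyanate should outweigh the weak nitrogen-oxygen bond and the carbonate-like bond. It expected a downhill step.

How high is the climb? I need an energy now. Energies are given in electronic energy at ωB97M-V/def2-TZVP//B3LYP-D3(BJ)/def2-SVP in the gas phase, unless something else is named, and a barrier is counted from the reactant at its lowest located minimum. The climb comes out as a barrier of 44.5 kcal/mol in electronic energy above the reactant at its lowest located minimum at ωB97M-V/def2-TZVP//B3LYP-D3(BJ)/def2-SVP in the gas phase. The blind forecast of 36.0 kcal/mol for the barrier in electronic energy above the reactant at its lowest located minimum at ωB97M-V/def2-TZVP//B3LYP-D3(BJ)/def2-SVP in the gas phase was 8.5 kcal/mol too low.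

I keep the same saddle point and change the kind of energy. I take zero-point energy next and write down a barrier of 41.3 kcal/mol in electronic energy with zero-point energy above the reactant at its lowest located minimum at ωB97M-V/def2-TZVP//B3LYP-D3(BJ)/def2-SVP in the gas phase. Enthalpy comes next, and I note a barrier of 42.1 kcal/mol in enthalpy above the reactant at its lowest located minimum at ωB97M-V/def2-TZVP//B3LYP-D3(BJ)/def2-SVP in the gas phase. I go on to free energy and commit to a barrier of 40.1 kcal/mol in free energy (harmonic, 1 atm) above the reactant at its lowest located minimum at ωB97M-V/def2-TZVP//B3LYP-D3(BJ)/def2-SVP in the gas phase.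

The treatment of low modes after Grimme gives each vibration an entropy between that of a harmonic oscillator and that of a free rotor, closer to the rotor the softer the vibration, while zero-point energy and enthalpy stay harmonic. Under that treatment I note a barrier of 40.4 kcal/mol in free energy (low modes after Grimme, 1 atm) above the reactant at its lowest located minimum at ωB97M-V/def2-TZVP//B3LYP-D3(BJ)/def2-SVP in the gas phase.

I change the standard state now. With the harmonic modes I have a barrier of 40.1 kcal/mol in free energy (harmonic, 1 M) above the reactant at its lowest located minimum at ωB97M-V/def2-TZVP//B3LYP-D3(BJ)/def2-SVP in the gas phase. With the Grimme modes I have a barrier of 40.4 kcal/mol in free energy (low modes after Grimme, 1 M) above the reactant at its lowest located minimum at ωB97M-V/def2-TZVP//B3LYP-D3(BJ)/def2-SVP in the gas phase.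

Where does the step lead? The step ends with a reaction energy of -41.8 kcal/mol in electronic energy between the minima at the two ends of the path at ωB97M-V/def2-TZVP//B3LYP-D3(BJ)/def2-SVP in the gas phase. My second figure is a reaction energy of -47.1 kcal/mol in electronic energy between the minima at the two ends of the path at B3LYP-D3(BJ)/def2-SVP in the gas phase. My third is a reaction energy of -38.8 kcal/mol in electronic energy between the separate, relaxed molecules of the two sides at ωB97M-V/def2-TZVP//B3LYP-D3(BJ)/def2-SVP in the gas phase. The blind forecast of -68.0 kcal/mol for the reaction energy in electronic energy between the separate, relaxed molecules of the two sides at ωB97M-V/def2-TZVP//B3LYP-D3(BJ)/def2-SVP in the gas phase was 29.2 kcal/mol too low.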